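For the step `C[C:6](O)=[O:9].C=[N:2][CH:3](C)C>>C=[N:2][C:6](C)(O)[O:9][CH:3](C)C`, what barrier do two kinds of calculation give, where does the step stand among its class, and what allowance does a next step of that class need?

The reacting carbon of acetic acid, `C[C:6](O)=[O:9]`, is C6: it bears a methyl group and a hydroxyl group and is doubly bonded to O9, which carries nothing else. The imine `C=[N:2][CH:3](C)C` has N2 doubly bonded to an unlabelled methylene carbon and singly bonded to C3. C3 bears two methyl groups and one hydrogen, and with these it makes up an isopropyl group on N2. Neither molecule carries a formal charge, and neither contains a ring as drawn.

By its class are meant the steps of two public data sets, computed anew, that share its pattern of bonds formed, broken and changed in order between the same elements.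

The step joins the two molecules into one. The new bond N2-C6 forms, and the new bond C3-O9 forms. C3-N2 breaks, and C6-O9 drops to a single bond. The methyl group and the hydroxyl group stay on C6, and the hydroxyl hydrogen stays on its oxygen, so no hydrogen changes place. The two methyl groups and the hydrogen stay on C3, and the double bond from N2 to the methylene carbon stands on both sides of the arrow. At the saddle point N2, C3, O9 and C6 form a ring of four atoms. In the open-chain product `C=[N:2][C:6](C)(O)[O:9][CH:3](C)C`, C6 now bears four singly bonded neighbours, namely the methyl carbon, the hydroxyl oxygen, N2 and O9, and O9 now bears the isopropyl group.

Gas phase, electronic energies, barriers from the separated molecules; the geometries come from B3LYP-D3(BJ)/def2-SVP.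

From M06-2X/def2-TZVP to ωB97M-V/def2-TZVP this step's barrier goes from 75.8 kcal/mol to 73.7 kcal/mol: by -2.1 kcal/mol.

The 121 steps of its class computed alike show -1.0 kcal/mol in the median for that change, eight of ten between -2.4 kcal/mol and -0.1 kcal/mol: this step lies inside that span.

In eight of ten or more of these steps the class's median, added to the barrier at M06-2X/def2-TZVP, gave the barrier at ωB97M-V/def2-TZVP to within 1.4 kcal/mol: on a next step of the class computed alike allow for that much.

On this step itself 75.8 kcal/mol with the median added gives 74.8 kcal/mol, 1.1 kcal/mol from the 73.7 kcal/mol at ωB97M-V/def2-TZVP: within that allowance; taken as it is, the barrier at M06-2X/def2-TZVP misses that at ωB97M-V/def2-TZVP by 2.1 kcal/mol; this step is one of the 121 steps counted.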